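`C/[N:3]=[N+:5](\C)[N-:4]c1c(F)c(F)c(F)c(F)c1F.Cl[C:1]#[CH:2]`

One group differs between the two reactants: N4 carries a pentafluorophenyl group in `C/N=[N+](\C)[N-]c1c(F)c(F)c(F)c(F)c1F` and a trifluoroacetyl group in `C/N=[N+](\C)[N-]C(=O)C(F)(F)F`. Both meet the same partner, `C#CCl`, and everything else in the two reactions is alike. For the pentafluorophenyl member the step is drawn as `C/[N:3]=[N+:5](\C)[N-:4]c1c(F)c(F)c(F)c(F)c1F.Cl[C:1]#[CH:2]>>C[N:3]1[N:5](C)[N:4](c2c(F)c(F)c(F)c(F)c2F)[CH:2]=[C:1]1Cl`. N3 bonds to C1, which bears the chlorine, and N4 bonds to C2, which bears the hydrogen. A five-membered ring closes through N5, which holds a methyl group, as N3 does. The changed group stands directly on an atom that gains a bond, and N3, the other nitrogen that gains one, lies two bonds from N4 through N5.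

Two questions stand open. What does the swap do to the barrier? And what happens at the transition state, at N4-C2 beside the changed group and at N3-C1 across the ring?

The barrier comes first. Unless something else is named, an energy here is an electronic energy at ωB97M-V/def2-TZVP on geometries from B3LYP-D3(BJ)/def2-SVP in the gas phase, and a barrier is counted from the separated molecules. On that footing, going from the trifluoroacetyl member to the pentafluorophenyl member raises the barrier in electronic energy above the separated molecules at ωB97M-V/def2-TZVP//B3LYP-D3(BJ)/def2-SVP in the gas phase by 3.5 kcal/mol, from 12.5 kcal/mol to 16.0 kcal/mol. Beside it stands a second comparison: the barrier in electronic energy above the separated molecules at B3LYP-D3(BJ)/def2-SVP in the gas phase for the trifluoroacetyl member, 6.3 kcal/mol, is lower than that for the pentafluorophenyl member, 9.4 kcal/mol.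

What then stands at the transition state of each member? Start at the changed atom, where N4-C2 forms. N4-C2 at the transition state of the pentafluorophenyl member, 2.27 Å, is longer than that bond at the transition state of the trifluoroacetyl member, 2.18 Å.

The other new bond lies at the opposite end of the nitrogen chain. What does the change on N4 do there, at N3-C1? N3-C1 at the transition state of the trifluoroacetyl member, 2.17 Å, is longer than that bond at the transition state of the pentafluorophenyl member, 2.07 Å.

How do the two distances stand within each member? N4-C2 at the transition state of the pentafluorophenyl member, 2.27 Å, is longer than N3-C1, 2.07 Å. N3-C1 at the transition state of the trifluoroacetyl member, 2.17 Å, and N4-C2, 2.18 Å, are about the same.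

A second measure stands beside the distances. Bond orders are Wiberg bond orders in the IAO basis, at B3LYP-D3(BJ)/def2-SVP. How far have N3-C1 and N4-C2 come on that measure? The mean share of their change in bond order that the two forming bonds have made at the transition state of the trifluoroacetyl member, 28%, and that at the transition state of the pentafluorophenyl member, 31%, are about the same. The transition state is early in both members.

How evenly do the two new bonds change? The synchronicity at the transition state of the pentafluorophenyl member, 0.88, is smaller than that at the transition state of the trifluoroacetyl member, 0.99. At the transition state of the trifluoroacetyl member, N4-C2 and N3-C1 are about equally far along.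

Where does the step end, once the ring has closed? The reaction energy in electronic energy between the separate, relaxed molecules of the two sides at ωB97M-V/def2-TZVP//B3LYP-D3(BJ)/def2-SVP in the gas phase for the pentafluorophenyl member, -58.2 kcal/mol, is higher than that for the trifluoroacetyl member, -66.9 kcal/mol.

One comparison remains. How does the N3-C1 distance at the transition state go with the barrier in this pair?

In this pair the lower barrier in electronic energy above the separated molecules at ωB97M-V/def2-TZVP//B3LYP-D3(BJ)/def2-SVP in the gas phase goes with the longer N3-C1 distance at the transition state.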